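The reactant `C[C:3]1=[CH:7][C:4](C)(C#N)[N:2]1C` is a ring of four atoms: N2, C3, C7 and C4. N2 carries a methyl group. C3 carries a methyl group as well and is drawn with a double bond to C7, which bears only hydrogen. C4 has no hydrogen; a methyl group and a cyano group sit on it, and it is joined to both C7 and N2. The product `C[C:3](/[CH:7]=[C:4](\C)C#N)=[N:2]\C` is an open chain with the same atoms. To get there, C4-N2 breaks. C3-C7 drops to a single bond. C4-C7 rises to a double bond, and C3-N2 rises to a double bond. All four changing bonds lie in the ring itself, so the reacting atoms at the transition state form a ring of four atoms.

From the structures one would expect an electrocyclic opening of the kind that a cyclobutene undergoes. The forecaster reasoned that the ends of the breaking bond should rotate so that their developing orbitals overlap with the shifting double bonds, and it reasoned that no intermediate would stand between ring and chain. The forecaster thought that every substituent should help. The cyano group was expected to take up electron density from the stretching bond at C4. The lone pair on N2 was expected to spread into the ring as the bond lengthens, and the forecaster argued that the methyl group on nitrogen would add to this. The forecaster judged that a carbon-nitrogen single bond should be weaker than a carbon-carbon one, and it reasoned that opening a small ring would add driving force. The barrier was therefore expected to lie below that of a plain cyclobutene. The forecaster pictured a saddle point with the sigma bond partly stretched and the shift of the double bonds already going on, so it expected a position midway along the path.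

The path can now be followed from the ring toward the chain, with C4-N2 as the bond to watch. Two conventions are needed for this. On the energies: unless something else is named, an energy here is an electronic energy at B3LYP-D3(BJ)/def2-SVP in the gas phase, and a barrier is counted from the minimum at the reactant end of the path. On the bonds: by bond order is meant the Wiberg bond order in the IAO basis, by charge the IAO charge. Close to the ring end of the path, at 5% of the stretch of the path in which the bonds change the electronic energy at B3LYP-D3(BJ)/def2-SVP in the gas phase is 12.5 kcal/mol above the minimum at the reactant end of the path, with C4-N2 at 1.66 Å (bond order 0.87). What remains to be located is the top of the profile. The calculation finds that the transition state lies at 54% of the stretch of the path in which the bonds change. Its height comes out as a barrier of 27.4 kcal/mol in electronic energy above the minimum at the reactant end of the path at B3LYP-D3(BJ)/def2-SVP in the gas phase. On the same geometries the second method gives a barrier of 31.8 kcal/mol in electronic energy above the minimum at the reactant end of the path at ωB97M-V/def2-TZVP//B3LYP-D3(BJ)/def2-SVP in the gas phase. On the height: the blind forecast of 26.0 kcal/mol for the barrier in electronic energy above the minimum at the reactant end of the path at B3LYP-D3(BJ)/def2-SVP in the gas phase came out 1.4 kcal/mol too low, which counts as a hit. On the position of the saddle point: the blind forecast that the transition state would be central holds: judged by how far the bond changes have come, the transition state is central. Beyond the top the thing to look at is what is left of the link between C4 and N2: at 74% of the stretch of the path in which the bonds change the electronic energy at B3LYP-D3(BJ)/def2-SVP in the gas phase is 24.4 kcal/mol above the minimum at the reactant end of the path, with C4-N2 at 2.22 Å (bond order 0.29). On the shape of the path: the blind forecast that the path would run in one stage holds: the path runs in one stage.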